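Could you take me through this step and tell me what its barrier comes to: `C[C:3]1=[C:7](c2cccc(Cl)c2)[CH2:6]S[CH2:5]1>>C[c:3]1[c:7](-c2cccc(Cl)c2)[cH:6]s[cH:5]1.[H][H]`?

Start with the bonds that have to change: H6-H5 has to be made, while H6-C6 and C5-H5 have to be broken. The step drawn here, read from left to right, is a loss of dihydrogen from a five-membered ring (a 1,4-elimination across the ring). The reactant, `C[C:3]1=[C:7](c2cccc(Cl)c2)[CH2:6]S[CH2:5]1`, is a five-membered ring of one sulfur and four carbons, with sulfur bonded to C5 and C6. C3 and C7 share the ring's double bond, C5 is joined to C3, and C6 is joined to C7. C3 carries a methyl group and C7 a phenyl ring with chlorine at its meta position. C5 and C6 are methylene carbons; H5 sits on C5 and H6 on C6. New in the product, `C[c:3]1[cH:5]s[cH:6][c:7]1-c1cccc(Cl)c1`, is a thiophene ring: C6-C7 and C3-C5 gain double-bond character, and C7-C3 drops to a single bond. C5 and C6 each now bear one hydrogen. The second product is dihydrogen, `[H][H]`.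

Geometries from B3LYP-D3(BJ)/def2-SVP; on them electronic energies in the gas phase, barriers from the reactant at its lowest located minimum. At M06-2X/def2-TZVP this step's barrier is 63.8 kcal/mol, at ωB97M-V/def2-TZVP 62.9 kcal/mol: a move by -0.9 kcal/mol. In its class the 266 steps computed alike have a median move of -1.1 kcal/mol; between -1.7 kcal/mol and -0.9 kcal/mol fall eight of ten moves: this step lies at the upper edge of that span. For a next step of this class computed alike, add the class's median to its barrier at M06-2X/def2-TZVP and allow 0.6 kcal/mol either way for the barrier at ωB97M-V/def2-TZVP: the sum lay that near in eight of ten or more of the steps counted. Left as it stands, this step's 63.8 kcal/mol at M06-2X/def2-TZVP lies 0.9 kcal/mol from its barrier at ωB97M-V/def2-TZVP; counting the median in, the sum is 62.7 kcal/mol, the distance 0.2 kcal/mol: within the allowance. This step belongs to the 266 steps counted.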